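In `C[C:5]#[N+:2][O-:4].CO[C:1]1=[CH:9]CCCC1=O>>CO[C@@:1]12C(=O)CCC[C@@H:9]1[O:4][N:2]=[C:5]2C`, the bonds to be made are C5-C1 and O4-C9, and the drawing marks none as broken outright. The step drawn here, read from left to right, is a 1,3-dipolar cycloaddition of a nitrile oxide to an alkene. In `C[C:5]#[N+:2][O-:4]`, C5 carries a methyl group and is triple-bonded to N2; N2 bears a formal positive charge and is bonded to O4, which bears a formal negative charge. The alkene, `CO[C:1]1=[CH:9]CCCC1=O`, is a six-membered carbocycle in which C1 and C9 share the ring's double bond. C1 carries a methoxy group and is bonded to the ketone carbon of the ring, while C9 carries one hydrogen and is bonded to a ring methylene. In the product, `CO[C@@:1]12C(=O)CCC[C@@H:9]1[O:4][N:2]=[C:5]2C`, C1-C9 drops to a single bond, C5-N2 is drawn as a double bond, and N2 and O4 carry no formal charge. C1, C5, N2, O4 and C9 there make up a five-membered ring, which shares C1-C9 with the six-membered carbocycle. C1 and C9 are both stereocentres in the product as drawn. A barrier is counted from the separated molecules; every barrier here is an electronic energy at B3LYP-D3(BJ)/def2-SVP; the structures are the gas-phase ones throughout, and a solvent model is laid on them in single-point calculations. This step's barrier is 8.4 kcal/mol in the gas phase and 10.2 kcal/mol in a conductor-like polarizable continuum model of toluene: the change of medium shifts the barrier by +1.8 kcal/mol. With 1,540 steps of this class counted, the median shift of the barrier is +0.9 kcal/mol; eight of ten lie between +0.5 kcal/mol and +1.5 kcal/mol; this step is one of the counted; it lies above that span. If a further step of this class is in question, the estimate of the barrier in the conductor-like model of toluene is the value in the gas phase plus 0.9 kcal/mol; the margin that goes with the estimate is 0.6 kcal/mol, the span's greatest distance from the median; what the margin covers is the shift's spread among the counted steps, not a model's error; at 0.6 kcal/mol the margin is over half of the median's 0.9 kcal/mol: the rule says which way the barrier shifts rather than how far. Taking this step as the case, 8.4 kcal/mol plus 0.9 kcal/mol is 9.3 kcal/mol, while the conductor-like model of toluene gives 10.2 kcal/mol; the two lie 0.9 kcal/mol apart, outside the margin; had nothing been added, 1.8 kcal/mol would lie between the two.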